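I read this the way I read any scheme: structures before numbers. At the reactant end of the path no new bond exists yet. On one side stands the azide `[N-]=[N+]=Nc1cccc(F)c1`, on the other the alkene `C=C(C)C(C)=O`. With labels on the reacting atoms, the step is drawn as `Fc1cccc([N:4]=[N+:2]=[N-:1])c1.CC(=O)[C:9](C)=[CH2:8]>>CC(=O)[C@@:9]1(C)[N:1]=[N:2][N:4](c2cccc(F)c2)[CH2:8]1`.

As drawn, from left to right, this step is a 1,3-dipolar cycloaddition of an azide to an alkene.

Now the labels. The azide is a chain of three nitrogens, N4, N2 and N1. N4 carries the aromatic ring, with the fluorine meta to it on that ring, and N1 is the free end of the chain. N2 sits in the middle and carries the formal positive charge, while N1 carries the formal negative one. In the alkene, C8 is the bare methylene end, and C9 carries a methyl group and an acetyl group.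

Two bonds form: N4-C8 and N1-C9. Together with N2 they close a five-membered ring, made up of C9, N1, N2, N4 and C8 as drawn in the product. C8-C9 drops to a single bond, and N4-N2 drops to a single bond too. In the product C9 is a ring carbon with four different neighbours, and C8 is a ring methylene.

Throughout, unless the sentence names something else, read every energy as electronic energy at B3LYP-D3(BJ)/def2-SVP in the gas phase and every barrier as measured from the complex of the two partners. In what comes, by bond order is meant the Wiberg bond order in the IAO basis.

Look at N4 and C8, and at N1 and C9. At 3% of the stretch of the path in which the bonds change, the electronic energy at B3LYP-D3(BJ)/def2-SVP in the gas phase is 10.2 kcal/mol above the complex of the two partners, with N4-C8 at 2.47 Å (bond order 0.07), N1-C9 at 2.71 Å (0.04).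

Where does the transition state lie? The transition state comes at 43% of the stretch of the path in which the bonds change.

How high is that point? The calculation puts the climb at a barrier of 18.3 kcal/mol above the complex of the two partners, in electronic energy at B3LYP-D3(BJ)/def2-SVP in the gas phase. Beside it stands a barrier of 22.0 kcal/mol above the complex of the two partners, in electronic energy at ωB97M-V/def2-TZVP//B3LYP-D3(BJ)/def2-SVP in the gas phase.

How far have the two forming bonds come by the transition state? The two forming bonds have made 34% of their change in bond order at the transition state, on average: by that measure (under 40% early, over 60% late) it is early; where it lies on the way, in per cent of the stretch, is another measure.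

The transition state is s-cis: the oxygen of the carbonyl group on C9 stands on the same side of its bond to C9 as the double bond C8-C9. The path has a single stage.

Turn then to N4 and C8, and to N1 and C9, on the other side of the top. At 74% of the stretch of the path in which the bonds change, the electronic energy at B3LYP-D3(BJ)/def2-SVP in the gas phase is 6.1 kcal/mol above the complex of the two partners, with N4-C8 at 1.73 Å (bond order 0.77), N1-C9 at 1.91 Å (0.66).

The path goes on beyond the point at 74% of that stretch: the energy there is still 27.4 kcal/mol above the minimum at the product end of the path. The calculation gives a reaction energy that comes to -21.3 kcal/mol between the minima at the two ends of the path, in electronic energy at B3LYP-D3(BJ)/def2-SVP in the gas phase.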